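`CO[C@@:8]1(c2ccncc2)[CH:4]=[CH:2][C:1]1=O`

Reading the drawing, start at C8: it carries a methoxy group through its oxygen and a pyridyl group joined by the ring carbon opposite the pyridine nitrogen. Its other two neighbours are C1 and C4, which gives C8 four different substituents, and it is drawn as a stereocentre with one definite configuration. C1, right next to it, is a carbonyl carbon holding its oxygen. C2 and C4 each carry one hydrogen and are joined by a double bond. C2 sits next to the carbonyl carbon, and C4 sits next to the substituted carbon.

Whole molecule: the reactant, `CO[C@@:8]1(c2ccncc2)[CH:4]=[CH:2][C:1]1=O`, is a four-membered all-carbon ring holding a ketone and an alkene, with both substituents on the one saturated ring carbon.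

The reaction as drawn is `CO[C@@:8]1(c2ccncc2)[CH:4]=[CH:2][C:1]1=O>>CO/[C:8](c1ccncc1)=[CH:4]/[CH:2]=[C:1]=O`. Note to self: one bond breaks, none forms, and the rest is a reshuffling of double bonds. C1-C8 breaks, which parts the carbonyl carbon from the substituted carbon and opens the ring. C1-C2 rises to a double bond. C4-C8 rises to a double bond. C2-C4 drops to a single bond.

The product, `CO/[C:8](=[CH:4]/[CH:2]=[C:1]=O)c1ccncc1`, is an open chain running C8, C4, C2, C1, with the oxygen at the C1 end. C1 stands between C2 and that oxygen, doubly bonded to each. The methoxy group and the pyridyl group both stay on C8, which ends up a trigonal alkene carbon with three neighbours, and the drawn stereocentre is gone. As drawn, the methoxy group lies across the alkene from C2, and the pyridyl group lies on the same side as C2. The hydrogens stay on C2 and C4. No atom enters or leaves: the two structures are isomers.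

This reaction's class has a card, which rests on 59 reactions of our own computing; each is, as drawn, an electrocyclic ring opening of a cyclobutenone to a vinylketene, and has a path that joins its two ends; all of them are computed here along the path that forms the new stereogenic double bond in the (E) form, and have an aryl or hetaryl group as their varied group. At ωB97M-V/def2-TZVP//B3LYP-D3(BJ)/def2-SVP in the gas phase, all energies are electronic; a barrier counts from the minimum at the reactant end of the path. From 24.1 kcal/mol to 37.2 kcal/mol run the middle eight tenths of the card's barriers; the median of all is 29.2 kcal/mol. The card's test on itself: each member is left out in turn and given the median of the others; the mean absolute error is 4.5 kcal/mol, and 20% of the estimates lie within two kcal/mol. Left out in its turn, this reaction is given 29.2 kcal/mol. Its calculated barrier is 25.0 kcal/mol. That lies inside the span of the card's middle eight tenths. The estimate is 4.2 kcal/mol too high; this miss is about as large as the card's mean error, 4.5 kcal/mol. At the saddle point, for C1-C8 eight of ten of the card's reactions have 2.11 Å to 2.17 Å, the card estimates 2.13 Å, and the calculation gives 2.14 Å. The saddle point is late, judged by how far the bond changes have come.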